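Which bonds have to be made and broken in `C[C:3](=[O:4])[C:9](C)(N)[C:2](C)=O>>C/[C:3]([O:4][C:2](C)=O)=[C:9](/C)N`, how far is its barrier corrected, and what margin do I keep on a further step of this kind?

In this step, as in every member of its class, a carbon-oxygen bond forms, a carbon-carbon bond breaks, a carbon-carbon single bond becomes a double bond and a carbon-oxygen double bond becomes a single bond; the members are steps that start from one molecule, all from two public data sets and recomputed here. The sorting looks at the changing bonds and at which of them share an atom, at nothing beyond in the molecule; the members hold up to 10 non-hydrogen atoms.

The bonds to make and break are these: C2-O4 forms and C2-C9 breaks. In the same step C3-C9 rises to a double bond and C3-O4 drops to a single bond. The reactant is an open-chain diketone with neither a ring nor a formal charge. Its central carbon, C9, bears a methyl group, an amino group and two acetyl groups, and no hydrogen. C3 is the carbonyl carbon of one acetyl group, with O4 as its oxygen and a methyl group as its other substituent. C2 is the carbonyl carbon of the other acetyl group, with a methyl group and a carbonyl oxygen of its own. At the saddle point the reacting atoms C2, C9, C3 and O4 form a ring of four atoms. In the product, an enol ester, the acetyl group of C2 stands on oxygen: O4 now joins C3 to C2, C3 bears a methyl group and O4 on its new double bond to C9, and C9 bears a methyl group and the amino group.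

The two barriers are taken from the minimum at the reactant end of the path; one level serves throughout, B3LYP-D3(BJ)/def2-SVP in the gas phase, for geometries and harmonic frequencies too; in this class one molecule passes through the saddle point. Zero-point energy is what a molecule's vibrations keep at absolute zero; a barrier takes in its change from starting point to saddle point. This step's barrier goes from 50.9 kcal/mol in electronic energy to 49.1 kcal/mol with zero-point energy: by -1.8 kcal/mol. Over 244 counted steps of the class: a median correction of -2.4 kcal/mol, -3.3 kcal/mol to -1.3 kcal/mol for four in five; this step's correction lies inside that range. With only the electronic barrier of a further step in hand: take off 2.4 kcal/mol, keep 1.1 kcal/mol as margin; at least four of five counted steps lay inside. On this step the rule predicts 48.5 kcal/mol, the calculation finds 49.1 kcal/mol, 0.6 kcal/mol away, inside the margin.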